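Reactant end of the path, every bond still as drawn, and that is where these notes start: `COc1ccc([C:3]2=[CH:5][C@@H:2]3O[C@H:7]2[CH:6]=[CH:4]3)cc1>>COc1ccc(-[c:3]2[cH:5][cH:2]o[cH:7]2)cc1.[CH:4]#[CH:6]`. As drawn, from left to right, this step is a retro-Diels-Alder loss of an alkyne from a 7-oxanorbornadiene to a furan.

Going through the reactant atom by atom, for my own use. The skeleton is a bicycle with two bridgeheads, C2 and C7, each carrying one hydrogen and each bonded to the bridging oxygen. Three bridges link the bridgeheads: the oxygen alone, the two-carbon unit of C5 and C3, and the two-carbon unit of C4 and C6. C2 is bonded to C5 and C4, and C7 is bonded to C3 and C6. C3 and C5 share a double bond, and so do C4 and C6. Counting the drawn reactant: the oxygen bridge closes two five-membered rings, and the six carbons of the skeleton close a six-membered ring.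

Now what changes. C2-C4 breaks and C7-C6 breaks. Both run from a bridgehead to the unsubstituted alkene unit. No new connection appears between atoms that were apart, so everything else is a change of bond order among atoms already joined. C4 and C6 leave as acetylene, and C6-C4 rises to a triple bond. The other five ring atoms remain as the furan, in ring order the oxygen, C2, C5, C3, C7. C2-C5 rises to a double bond, C3-C7 rises to a double bond, and C5-C3 drops to a single bond. Both carbon-oxygen bonds of the bridge stay in place, single as drawn.

Substituents, as drawn. C2, C4, C5, C6 and C7 carry one hydrogen each. C3 carries the one real group, a para-methoxyphenyl group: a benzene ring attached through one carbon, with the methoxy group on the opposite ring carbon. C3 is bonded directly to C7, so the carbon with the aryl group stands next to the bridgehead of C7-C6. C5, with its hydrogen, stands next to the bridgehead of C2-C4. So the two bonds that break are different as drawn. In the product the aryl group stays on C3, one atom away from the furan oxygen, with C7 between them. The acetylene carries two hydrogens and no group.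

A bond's progress is the share made of its change in Wiberg bond order from end to end of the path; the energies, electronic, in the gas phase, at B3LYP-D3(BJ)/def2-SVP, count from the minimum at the reactant end of the path. The barrier comes to 37.2 kcal/mol, the reaction energy to +11.3 kcal/mol. The saddle point has C2-C4 at 2.23 Å (bond order 0.36) and C7-C6 at 2.10 Å (bond order 0.42). The 90 steps of its class, computed alike, have a median of 60% for how far the two breaking bonds have come at the saddle point, and eight of ten lie between 59% and 62%; here it is 60% on the mean: this step lies at that median. Up to a reaction energy of +11.2 kcal/mol, their median, these steps make up the less uphill half, with saddle points at a median of 60%; the other half at 61%: within a point of each other: in this class the two halves do not part; this step is of the more uphill half. Three classes computed alike, in the order of their median reaction energies, each with that median and with the median of how far the bonds have come at its saddle points: a diimide reduction of an alkene, 222 steps: -71.4 kcal/mol, 21%; a [3,3]-sigmatropic rearrangement of an allylic imidate to an amide (the Overman type), 90 steps: -19.1 kcal/mol, 45%; this step's class, 90 steps: +11.2 kcal/mol, 60%. Eight of ten or more of the steps of this step's class keep within 2 points of its median; allow for as much on a next step of the class.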